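Start with what the drawing shows. In `C[C:5](C)(C)[N+:7](N[O-:6])=[O:2]` the carbon C5 carries three methyl groups and is bonded to N7. N7 bears a formal positive charge and a double bond to O2. One atom along sits an unlabelled nitrogen with one hydrogen, and on it hangs O6 with a formal negative charge. In the product `C[C:5](C)(C)[O:6]N[N:7]=[O:2]` the same carbon sits on O6, and no formal charges are left. Two bonds are redrawn: C5-N7 breaks and C5-O6 forms. The reacting atoms are C5, N7, the middle nitrogen and O6, so the tert-butyl group has to cross inside a ring of four atoms.

What would one make of this without any numbers? The forecaster reasoned that the three methyl groups on C5 would steady positive charge there. It pictured the migrating group as close to a tertiary cation that would slide along the anionic chain of nitrogen, nitrogen and oxygen. The forecaster expected both changing bonds to be long at the saddle point, and it expected the carbon-nitrogen bond to have given up its bond order while the carbon-oxygen bond would still be weak. For the climb, the forecaster thought that the four-centred geometry and the crossing over an intervening atom would cost energy.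

Now to the geometry of the transition state. The calculation gives 2.36 Å for C5-O6 and 2.43 Å for C5-N7 at the transition state. On the forming bond: the forecast of 2.15 Å for C5-O6 came out 0.21 Å too short. On the breaking bond: the forecast of 2.25 Å for C5-N7 came out 0.18 Å too short.

How far has each bond come at that point? A word on the measure: bond orders are Wiberg bond orders in the IAO basis and charges are IAO charges, at B3LYP-D3(BJ)/def2-SVP. By that measure C5-N7 has made 78% of its change in bond order at the transition state, and C5-O6 has made 29% of its change in bond order. As for the sequence, along the path C5-O6 lags behind C5-N7. On the two bonds at the saddle point: the blind forecast that C5-N7 would be further along than C5-O6 at the transition state holds: C5-N7 is further along than C5-O6 at the transition state.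

Does C5 take on positive charge on the way? The calculation starts from C5 with a charge of 0.14 e at the reactant end of the path and N7 with a charge of 0.29 e. At the saddle point it finds C5 with a charge of 0.25 e at the transition state and N7 with a charge of 0.10 e.

That leaves the energies, and the convention comes with them: unless something else is named, an energy here is an electronic energy at M06-2X/def2-TZVP on geometries from B3LYP-D3(BJ)/def2-SVP in the gas phase, and a barrier is counted from the minimum at the reactant end of the path. The calculation gives a reaction energy of -12.5 kcal/mol in electronic energy between the minima at the two ends of the path at M06-2X/def2-TZVP//B3LYP-D3(BJ)/def2-SVP in the gas phase. To get there the molecule has to pass a 50.0 kcal/mol barrier in electronic energy above the minimum at the reactant end of the path at M06-2X/def2-TZVP//B3LYP-D3(BJ)/def2-SVP in the gas phase. On the height of the climb: the blind forecast of 30.0 kcal/mol for the barrier in electronic energy above the minimum at the reactant end of the path at M06-2X/def2-TZVP//B3LYP-D3(BJ)/def2-SVP in the gas phase came out 20.0 kcal/mol too low.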